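The reaction as drawn is `O=c1o[cH:3][cH:9][c:1](C(F)(F)F)[cH:2]1.C[C:6]#[C:4]C>>C[C:6]1=[C:4](C)[C@@H:3]2OC(=O)[C@H:2]1[C:1](C(F)(F)F)=[CH:9]2`.

The step drawn here, read from left to right, is a Diels-Alder reaction of a 2-pyrone with an alkyne.

What sits on or next to the reacting atoms? In the pyrone `O=c1[cH:2][c:1](C(F)(F)F)[cH:9][cH:3]o1`, a six-membered ring, C3 carries a hydrogen and is bonded to the ring oxygen. C2 also carries a hydrogen and is bonded to the carbonyl carbon of the ring. The trifluoromethyl group sits on C1, the neighbour of C2. In the alkyne `C[C:6]#[C:4]C`, C4 and C6 each carry one methyl group.

Which bonds are new on the product side? Two bonds form, C2-C6 and C3-C4. Each joins a ring carbon of the pyrone to a carbon of the alkyne, and the one molecule on the product side is the bicyclic lactone `CC1=C(C)[C@H]2C=C(C(F)(F)F)[C@@H]1C(=O)O2`.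

Which bonds are gone? No link between two atoms is cut in the drawing. Written with alternating single and double bonds, the pyrone ring has double bonds at C2-C1 and C9-C3, and each of them drops to a single bond. C1-C9, drawn single between them, rises to a double bond. C6-C4 is a triple bond on the left and a double bond on the right.

What does the product look like at the reacting atoms? C2 and C3 are its two bridgehead carbons, each with a defined configuration as drawn. Three bridges run between them: the carbonyl carbon with the ring oxygen, C1 with C9, and C6 with C4.

Everything here is at B3LYP-D3(BJ)/def2-SVP in the gas phase, the geometries and harmonic frequencies too; for both reaction energies the reactant side's energy is taken off the product side's: a difference between the separate, relaxed molecules of the two sides; the class is one in which two molecules become one.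

A correction of +4.4 kcal/mol leads from this step's reaction energy of -37.4 kcal/mol in electronic energy to -33.0 kcal/mol with zero-point energy.

Zero-point energy is what vibrations hold even at absolute zero; where two molecules join, part of their translation and rotation turns into new vibrations, which add to the product side's zero-point energy.

Taking every class together, over 22,029 computed steps in which two molecules become one, none larger than 28 non-hydrogen atoms, around a median of +4.5 kcal/mol, four in five of the corrections lie from +3.4 kcal/mol to +5.6 kcal/mol; for a similar step of a class not counted here: add 4.5 kcal/mol to its electronic reaction energy; margin 1.1 kcal/mol. That count is mostly of cycloadditions, though, and a whole class of any kind can lie outside its margin.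

Counting this class alone, 389 steps give a median correction of +4.1 kcal/mol, four in five between +3.7 kcal/mol and +4.6 kcal/mol; the step told here stands inside that range.

On a further step of the class the estimate of the reaction energy with zero-point energy is its electronic reaction energy plus 4.1 kcal/mol, give or take 0.5 kcal/mol, that range's farthest reach from its median; the margins told here describe the correction's spread, not the reaction energy's accuracy.

Here the rule by the count of molecules yields -32.9 kcal/mol and the calculation -33.0 kcal/mol: a gap of 0.1 kcal/mol, inside that rule's margin of 1.1 kcal/mol.

The class's rule, worked likewise: -37.4 kcal/mol plus 4.1 kcal/mol gives -33.3 kcal/mol, 0.3 kcal/mol from the computed -33.0 kcal/mol, inside the class's margin of 0.5 kcal/mol; here the coarser rule comes nearer.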